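On first sight of `C1[N:4](CCN(C1)c1ncccc1)C[C@@H]1[C@@](c2ccccc2)(C(OC)=O)C1.[CH3:7][Br:3]>>c1ccccc1[C@@]1(C(=O)OC)[C@H](C1)C[N+:4]1([CH3:7])CCN(CC1)c1ccccn1.[Br-:3]`, two neutral partners stand on the left and a cation beside a bromide anion on the right. The forecaster thought of that separation of charge before anything else.

As drawn, the step is a substitution of halide by a tertiary amine.

Which atoms take part? N4 is the piperazine nitrogen that carries the methylene on the cyclopropane ring, and the other piperazine nitrogen carries the pyridine ring. One cyclopropane carbon bears the phenyl ring and the methyl ester. C7 is the methyl carbon of the bromomethane and Br3 is its bromine. N4-C7 forms and C7-Br3 breaks.

How high should the barrier be? The forecaster reasoned that the two neutral partners must pay for the separation of charge within their pair. It judged N4 a basic nitrogen rich in electrons. It thought that the alkyl groups on N4 should stabilise the developing positive charge and lower the barrier. It judged bromide a good leaving group and the methyl carbon open to attack. It expected only a small free energy correction on top of the electronic barrier.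

What should the two changing bonds look like at the transition state? The forecaster expected C7-Br3 to be stretched well beyond its normal length as the bromide ionized. It expected N4-C7 to be appreciably longer than the finished bond of the product.

Now the calculation. The coordinates and energies were obtained with OrbMol v2 (a neural network potential). The scale is gas-phase free energy (298 K and 1 atm, low modes treated after Grimme), from the complex of the two partners, if nothing else is said.

How high is the step? The climb comes out as a barrier of 27.5 kcal/mol. The blind forecast of 18.0 kcal/mol for the barrier lies 9.5 kcal/mol under the calculated value. The path began from one starting conformer.

Next, the bonds themselves. Wiberg bond orders and charges were taken from GFN2-xTB. The calculation assigns a bond order of 0.37 for N4-C7 in the transition structure, beside a bond order of 0.57 for C7-Br3.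

What of the breaking bond? The reactant geometry has C7-Br3 at 1.94 Å in the path's first minimum. Next comes C7-Br3 measuring 2.46 Å at the transition state. The forecast of 2.48 Å for C7-Br3 is 0.02 Å longer than the calculated value.

And the forming bond? The optimised product has N4-C7 measuring 1.50 Å at the product end of the path. The saddle point shows N4-C7 measuring 1.95 Å in the transition structure. The forecast of 2.08 Å for N4-C7 is 0.13 Å longer than the calculated value. The potential approximates ωB97M-V/def2-TZVPD.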